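`CC[N+:2](=[CH2:3])[O-:7].C/[N:4]=[CH:8]/CC(F)F`

An ethyl group sits on N2 of the molecule `CC[N+:2](=[CH2:3])[O-:7]`, a methyl group sits on N4 of `C/[N:4]=[CH:8]/CC(F)F`, and a difluoroethyl group sits on C8 of that same molecule; the product side shows `CC[N:2]1[CH2:3][N:4](C)[C@H:8](CC(F)F)[O:7]1`.

As drawn, from left to right, this step is a 1,3-dipolar cycloaddition of a nitrone to an imine.

Where do the formal charges stand? On the left, N2 carries the plus charge and O7 the minus charge, both within the nitrone, whose C3 is a methylene end. The imine carries no formal charge, and neither does the product.

Which bonds are new on the product side? Two bonds form. C3-N4 joins the methylene end of the nitrone to the imine nitrogen, and O7-C8 joins the nitrone oxygen to the imine carbon.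

Which bonds are gone? No link between two atoms breaks outright. The two drawn double bonds are lost as double bonds: C3-N2 drops to a single bond, and N4-C8 drops to a single bond.

What does the product molecule hold that neither reactant holds? It holds a five-membered ring of two nitrogens, one oxygen and two carbons. The nitrone supplies three of the ring atoms, C3, N2 and O7, and the imine supplies the other two, N4 and C8. As drawn, C8 is a stereocentre in the product.

Both reaction energies are taken between the separate, relaxed molecules of the two sides, the reactant side's energy being taken off the product side's; throughout this class two molecules become one; geometries, harmonic frequencies and energies are all computed at B3LYP-D3(BJ)/def2-SVP in the gas phase; free energies are for ideal gases at 298.15 K, each species at 1 atm. The correction of this step is +18.3 kcal/mol: its reaction energy is -24.8 kcal/mol in electronic energy and -6.5 kcal/mol in free energy. Two molecules end as one, so free motion has turned into vibration: the entropy term alone comes to +15.0 kcal/mol; zero-point energy and thermal enthalpy make up the other +3.3 kcal/mol of the correction. Across all classes, over 22,021 computed steps in which two molecules become one (none larger than 28 non-hydrogen atoms), the middle one of the corrections is +18.1 kcal/mol; four in five stay between +16.1 kcal/mol and +19.7 kcal/mol; a step of an unknown class can go by this: add 18.1 kcal/mol to its electronic reaction energy, give or take 2.0 kcal/mol. That margin comes from the classes counted, most of them cycloadditions, and does not hold for every class: many steps that join two molecules add only about 15 kcal/mol. For the 73 steps counted in this class alone the correction has a median of +17.6 kcal/mol and spans +17.0 kcal/mol to +18.6 kcal/mol in four cases of five; this step lies inside that range. The class's rule gives a further step's reaction energy in free energy as its electronic reaction energy plus 17.6 kcal/mol, give or take 1.0 kcal/mol, as far as that range reaches from the median; what the margin covers is the correction's spread, not the error of a reaction energy. For this step the count of molecules alone leads to -6.7 kcal/mol, the calculation to -6.5 kcal/mol: a gap of 0.2 kcal/mol, inside the count's margin of 2.0 kcal/mol. The class's rule yields -24.8 kcal/mol plus 17.6 kcal/mol, that is -7.2 kcal/mol, and leaves 0.7 kcal/mol to the computed -6.5 kcal/mol: inside the class's margin of 1.0 kcal/mol; the nearer estimate is the coarser one.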